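Student: How high is the barrier when these two small molecules close into a ring, and what does the saddle point look like?

Tutor: Let me begin with a forecaster who saw only the drawn structures. The forecaster thought at once of a cycloaddition in which both new bonds would close in a single step. The forecaster reasoned that the three-atom molecule would resist bending out of its linear shape, since its central nitrogen bears a formal positive charge and its oxygen is strongly electronegative. The forecaster judged that the alkyne would offer no help, because its reacting carbons bear only hydrogens. A high barrier for this type of reaction was therefore expected. On the geometry, the forecaster argued that the terminal nitrogen should be the more nucleophilic and more polarizable end (probably a mistake on the first count, since this molecule's nucleophilic end is usually taken to be the oxygen), so the carbon-nitrogen contact was expected to be shorter than the carbon-oxygen contact at the saddle point. The forecaster assumed that the reaction would release only a limited amount of energy. With the barrier expected to be high as well, the forecaster concluded that the transition state would be central.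

Now let us go through the case ourselves. To fix the names, partner A is `[CH:3]#[CH:7]`, which bears C3 and C7, and partner B is `[N-:1]=[N+:4]=[O:8]`, which bears N1, N4 and O8. As drawn, the whole reaction is `[CH:3]#[CH:7].[N-:1]=[N+:4]=[O:8]>>[n:1]1[cH:3][cH:7][o:8][n:4]1`. C3-N1 forms and C7-O8 forms, and this joins the two carbons to the ends of the three-atom chain. The product `c1conn1` is a ring of five atoms, with one oxygen, two nitrogens and two carbons.

We start with geometry, since you asked what the saddle point looks like. The optimised structure there has C3-N1 at 2.03 Å at the transition state. On this distance, the forecast of 2.15 Å for C3-N1 came out 0.12 Å too long, which counts as a hit. At the ring's other closing point the calculation finds C7-O8 at 2.12 Å. The forecast of 2.35 Å for C7-O8 came out 0.23 Å too long. For scale, the finished ring shows C3-N1 at 1.38 Å at the product end of the path and C7-O8 at 1.33 Å.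

Distances tell only part of what you want to know, and bond orders tell how much bonding is already there. A word on terms: by bond order is meant the Wiberg bond order in the IAO basis, by charge the IAO charge, at B3LYP-D3(BJ)/def2-SVP. The new contacts carry a bond order of 0.39 for C3-N1 at the transition state and a bond order of 0.30 for C7-O8. Set against the whole change that each bond goes through, C3-N1 has made 31% of its change in bond order, and C7-O8 has made 24% of its change in bond order. Put as one figure, on average the two forming bonds stand at 28% of their change in bond order. Regarding the place of the saddle point along the path, the blind forecast that the transition state would be central does not hold: this is an early transition state.

What does it cost each molecule to reach that shape? Here the first energies come in, and a convention is needed: what follows is electronic energy at ωB97M-V/def2-TZVP on geometries from B3LYP-D3(BJ)/def2-SVP in the gas phase wherever nothing else is named, with each barrier counted from the complex of the two partners. The alkyne needs 7.4 kcal/mol of electronic energy to distort partner A into its transition-state shape at B3LYP-D3(BJ)/def2-SVP in the gas phase. The three-atom chain needs 29.8 kcal/mol of electronic energy to distort partner B into its transition-state shape at B3LYP-D3(BJ)/def2-SVP in the gas phase. Against these costs stands an electronic interaction energy of -14.4 kcal/mol between the two distorted partners at the transition state at B3LYP-D3(BJ)/def2-SVP in the gas phase.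

The far end of the path is the next thing to know, and it lies at a reaction energy of -44.0 kcal/mol in electronic energy between the minima at the two ends of the path at ωB97M-V/def2-TZVP//B3LYP-D3(BJ)/def2-SVP in the gas phase. At this level, the reaction releases more energy than the limited amount that the forecaster assumed.

That leaves your first question, the height of the climb. Counted from free molecules, the geometry level yields a 22.7 kcal/mol barrier in electronic energy above the separated molecules at B3LYP-D3(BJ)/def2-SVP in the gas phase. Counted from the complex, the answer is a 30.1 kcal/mol barrier in electronic energy above the complex of the two partners at ωB97M-V/def2-TZVP//B3LYP-D3(BJ)/def2-SVP in the gas phase. Against this value, the blind forecast of 28.0 kcal/mol for the barrier in electronic energy above the complex of the two partners at ωB97M-V/def2-TZVP//B3LYP-D3(BJ)/def2-SVP in the gas phase came out 2.1 kcal/mol too low.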